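The forecaster had the two drawn molecules in front of it, along with the bonds that change, the level and the medium, and it had no number from the calculation. The reaction on the page is `c1ccc([C:7]#[N+:3][S-:8])cc1.c1csc([CH:6]=[CH2:2])c1>>c1ccc([C:7]2=[N:3][S:8][CH2:2][C@H:6]2c2cccs2)cc1`. The step drawn here, read from left to right, is a 1,3-dipolar cycloaddition of a nitrile sulfide to an alkene. Partner A is `[S-:8][N+:3]#[C:7]c1ccccc1`, which bears N3, C7 and S8, and partner B is `[CH2:2]=[CH:6]c1cccs1`, which bears C2 and C6.

Partner A is a chain of three atoms, C7, N3 and S8, with a phenyl group on C7, a positive charge drawn on N3 and a negative charge drawn on S8. Partner B is an alkene: C2 is its methylene end and C6 carries a thiophene ring. Two bonds form, C7-C6 and S8-C2, and they close a five-membered ring of C7, N3, S8, C2 and C6. C6-C2 drops to a single bond, and C7-N3 is drawn triple on the left and double on the right. The product keeps the phenyl group on C7 and the thiophene ring on C6.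

From those drawings the forecaster reasoned that the nitrile sulfide would be a reactive dipole with a soft, polarizable sulfur end. It expected the phenyl group and the thiophene ring to conjugate with their pi systems and to keep the barrier down. The forecaster reasoned that bonds to sulfur should be longer by nature. It expected S8-C2 to stand at a greater distance than C7-C6 at the transition state. The forecaster judged that turning a weakly bound dipole and an alkene into a ring of sigma bonds should be strongly exothermic. It expected the transition state to come early on the path with both forming bonds still long. From all this it would name one figure for the barrier and one distance for each forming bond.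

Now the calculation. For what comes next, energies are given in electronic energy at ωB97M-V/def2-TZVP//B3LYP-D3(BJ)/def2-SVP in the gas phase and a barrier is counted from the separated molecules, unless something else is named. How high is the climb? A first figure is a barrier of 3.6 kcal/mol at B3LYP-D3(BJ)/def2-SVP in the gas phase, in electronic energy, above the separated molecules. The second figure is a barrier of 6.8 kcal/mol at ωB97M-V/def2-TZVP//B3LYP-D3(BJ)/def2-SVP in the gas phase, in electronic energy, above the separated molecules. The blind forecast of 11.0 kcal/mol for the barrier in electronic energy above the separated molecules at ωB97M-V/def2-TZVP//B3LYP-D3(BJ)/def2-SVP in the gas phase was 4.2 kcal/mol too high.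

Taking the first of these two barriers apart, the 19.0 kcal/mol of electronic energy to distort partner A, the 7.4 kcal/mol of electronic energy to distort partner B and the electronic interaction energy of -22.8 kcal/mol between them add up to the barrier of 3.6 kcal/mol in electronic energy above the separated molecules at B3LYP-D3(BJ)/def2-SVP in the gas phase. The electronic distortion energy of partner B at B3LYP-D3(BJ)/def2-SVP in the gas phase, 7.4 kcal/mol, is smaller than that of partner A, 19.0 kcal/mol. The step as a whole comes to a reaction energy of -49.8 kcal/mol at ωB97M-V/def2-TZVP//B3LYP-D3(BJ)/def2-SVP in the gas phase, in electronic energy, between the separate, relaxed molecules of the two sides.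

Next comes the geometry of the saddle point. The optimised structure has a C7-C6 distance of 2.27 Å at the transition state. The forecast of 2.30 Å for C7-C6 was 0.03 Å too long, which counts as a hit. The sulfur end of the dipole sits at an S8-C2 distance of 2.51 Å. The forecast of 2.50 Å for S8-C2 was 0.01 Å too short, which counts as a hit. The path finishes with a C7-C6 distance of 1.54 Å at the product end of the path and an S8-C2 distance of 1.85 Å.

How far have the bonds come at the transition state? Bond orders are Wiberg bond orders in the IAO basis and charges are IAO charges, at B3LYP-D3(BJ)/def2-SVP. The two forming bonds stand at a C7-C6 bond order of 0.28 at the transition state and an S8-C2 bond order of 0.38. Beside them stand a C7-N3 bond order of 2.14 and a C6-C2 bond order of 1.51. Counted as change, C7-C6 has made 29% of its change in bond order, and S8-C2 has made 39% of its change in bond order. On average the two forming bonds stand at 34% of their change in bond order. The pair shows a synchronicity of 0.86 at the transition state, and along the path the bonds change in one stage.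

Charge moves as well. S8 carries -0.11 e on S8 at the reactant end of the path and then 0.07 e on S8 at the transition state. C6 carries -0.13 e on C6 at the reactant end of the path and then -0.17 e on C6 at the transition state. Across the two molecules, partner A has given up 0.06 e of charge at the transition state, and partner B has taken up 0.06 e of charge at the transition state.

Turning to where the saddle point lies on the path, the blind forecast that the transition state would be early holds: the transition state is early.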